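What barrier does the step `C[C:6]1(C)[S:1][CH:9]=[CH:3][CH:7]=[C:2]1c1ccccn1>>C[C:6](C)=[C:2](c1ccccn1)/[CH:7]=[CH:3]\[CH:9]=[S:1]` have, and how far does that number differ from one level of theory to the next?

One bond has to break, S1-C6, and no new pair of atoms becomes bonded. S1-C9, C7-C3 and C6-C2 each rise to a double bond, while C3-C9 and C2-C7 each drop to a single bond. As drawn, the six ring atoms S1, C9, C3, C7, C2 and C6 are joined in that order, and C6 carries two methyl groups while C2 carries a pyridine ring. Both substituents stay where they are, and cutting the one bond leaves an open chain with sulfur at its end, on C9. As drawn, from left to right, this step is a six-electron ring opening of a 2H-thiopyran, in which the bond from sulfur to the saturated ring carbon breaks, to an open-chain thiocarbonyl compound with a cis middle double bond.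

The saddle point and the minima on both sides were optimised at B3LYP-D3(BJ)/def2-SVP in the gas phase, and every other level is a single point on those structures. How high is the barrier at the geometry's own level, and what does each other level give for it and for the reaction energy? Throughout, energies are given in electronic energy at B3LYP-D3(BJ)/def2-SVP in the gas phase, unless something else is named, and a barrier is counted from the reactant at its lowest located minimum.

For this step the calculation finds a 24.0 kcal/mol barrier at B3LYP-D3(BJ)/def2-SVP in the gas phase, in electronic energy, above the reactant at its lowest located minimum. The product comes with a reaction energy of 18.1 kcal/mol at B3LYP-D3(BJ)/def2-SVP in the gas phase, in electronic energy, between the reactant and the product, each at its lowest located minimum.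

What becomes of these numbers once the dispersion term is taken away, with the basis set kept? That single point has a 23.6 kcal/mol barrier at B3LYP/def2-SVP//B3LYP-D3(BJ)/def2-SVP in the gas phase, in electronic energy, above the reactant at its lowest located minimum. For the product it has a reaction energy of 15.2 kcal/mol at B3LYP/def2-SVP//B3LYP-D3(BJ)/def2-SVP in the gas phase, in electronic energy, between the reactant and the product, each at its lowest located minimum. At B3LYP-D3(BJ)/def2-SVP, in electronic energy, the D3(BJ) dispersion term moves the barrier, counted from the reactant at its lowest located minimum, by 0.4 kcal/mol, which counts as about the same.

The basis set is the next thing to change, and the question is what the new single point returns. Its answer is a 22.8 kcal/mol barrier at B3LYP/6-31G(d)//B3LYP-D3(BJ)/def2-SVP in the gas phase, in electronic energy, above the reactant at its lowest located minimum. On the product side stands a reaction energy of 12.7 kcal/mol at B3LYP/6-31G(d)//B3LYP-D3(BJ)/def2-SVP in the gas phase, in electronic energy, between the reactant and the product, each at its lowest located minimum. With B3LYP-D3(BJ)/def2-SVP as the reference, B3LYP/6-31G(d)//B3LYP-D3(BJ)/def2-SVP gives a barrier, counted from the reactant at its lowest located minimum, that is 1.2 kcal/mol lower, in electronic energy in the gas phase.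

Two single points remain, and both use a different functional from the three levels so far, each with its own basis set. What do they give for the same saddle point? The one with the split-valence basis set carrying diffuse functions has a 29.0 kcal/mol barrier at ωB97X-D/6-311+G(d,p)//B3LYP-D3(BJ)/def2-SVP in the gas phase, in electronic energy, above the reactant at its lowest located minimum. For the product it has a reaction energy of 18.0 kcal/mol at ωB97X-D/6-311+G(d,p)//B3LYP-D3(BJ)/def2-SVP in the gas phase, in electronic energy, between the reactant and the product, each at its lowest located minimum. With B3LYP-D3(BJ)/def2-SVP as the reference, ωB97X-D/6-311+G(d,p)//B3LYP-D3(BJ)/def2-SVP gives a barrier, counted from the reactant at its lowest located minimum, that is 5.0 kcal/mol higher, in electronic energy in the gas phase.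

The last single point, on the same structures once again, has a 30.2 kcal/mol barrier at ωB97X-D/def2-TZVP//B3LYP-D3(BJ)/def2-SVP in the gas phase, in electronic energy, above the reactant at its lowest located minimum. Its product stands at a reaction energy of 19.1 kcal/mol at ωB97X-D/def2-TZVP//B3LYP-D3(BJ)/def2-SVP in the gas phase, in electronic energy, between the reactant and the product, each at its lowest located minimum. With B3LYP-D3(BJ)/def2-SVP as the reference, ωB97X-D/def2-TZVP//B3LYP-D3(BJ)/def2-SVP gives a barrier, counted from the reactant at its lowest located minimum, that is 6.2 kcal/mol higher, in electronic energy in the gas phase.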